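`CC(C)/[CH:1]=[S+:3]/[O-:6].c1coc([CH:7]=[CH2:2])n1>>CC(C)[C@@H:1]1[S:3][O:6][CH2:2][C@H:7]1c1ncco1`

`CC(C)/[CH:1]=[S+:3]/[O-:6].C[CH:7]=[CH2:2]>>CC(C)[C@H:1]1[S:3][O:6][CH2:2][C@@H:7]1C`

Each of the two reactions drawn here, read from left to right, is a 1,3-dipolar cycloaddition of a sulfine (a thiocarbonyl oxide) to an alkene.

The single change between the two structures is the group on C7: an oxazol-2-yl ring in the oxazol-2-yl member, a methyl group in the methyl member. The alkene of the oxazol-2-yl member is a vinyl group on the oxazole carbon that lies between the ring oxygen and the ring nitrogen; the alkene of the methyl member is propene. Both members share one sulfine, which carries an isopropyl group and a hydrogen on C1. In it, C1 is double-bonded to S3, S3 has a formal positive charge, and O6, bound to S3, has a formal negative charge. In each alkene, C7 is double-bonded to C2, a terminal methylene carbon. Two bonds form in each reaction, C1-C7 and O6-C2, and no bond is drawn as breaking. C1-S3 drops to a single bond, C7-C2 drops to a single bond, and both formal charges vanish. The changed group sits directly on C7, an atom that gains a bond to C1. Each product is a saturated five-membered ring running C1, S3, O6, C2, C7 and back to C1, with the isopropyl group on C1. C1 and C7 are stereocentres in each product as drawn.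

Two barriers that lie 1.0 kcal/mol or less apart count as too close to call; the level B3LYP-D3(BJ)/def2-SVP and the gas phase apply to every barrier here; either member's barrier starts from the separated molecules; both kinds of energy rest on the geometries computed at B3LYP-D3(BJ)/def2-SVP, and the harmonic frequencies are computed there too; for the free energies every molecule counts as an ideal gas at 1 atm and 298.15 K; from two separated molecules a barrier in free energy also counts the free motion that is lost when the two move as one at the saddle point, which the electronic energy leaves out. Each member's transition state is the exo one; the endo paths are not compared here.

The oxazol-2-yl member comes to a barrier of 6.8 kcal/mol in electronic energy, the methyl member to one of 11.6 kcal/mol; between the two lies a gap of 4.8 kcal/mol, the oxazol-2-yl member being the lower.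

In free energy the barrier is 21.5 kcal/mol for the oxazol-2-yl member and 26.1 kcal/mol for the methyl member; the oxazol-2-yl member's is the lower by 4.6 kcal/mol.

With the change of the kind of energy the oxazol-2-yl member's barrier moves by +14.7 kcal/mol and the methyl member's by +14.5 kcal/mol; taken as the methyl member's barrier less the oxazol-2-yl member's, the gap is +4.8 kcal/mol in electronic energy and +4.6 kcal/mol in free energy, a move of 0.2 kcal/mol.

For the 436 pairs counted in this class, which 356 reactions make up, the sizes of the moves have these medians: 14.8 kcal/mol for a barrier, 0.4 kcal/mol for a gap; for eight of ten gaps the move is 0.8 kcal/mol or less; where the gap is called in electronic energy, in 297 pairs, the order holds in free energy in 245, turns in none and is too close to call in 52; this pair is among those counted.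

As for a further pair of this class, what the gap is in electronic energy serves as the estimate in free energy, and eight of ten stay within 0.8 kcal/mol of that; against a gap's 0.4 kcal/mol, a barrier's own median move is 14.8 kcal/mol: twice as much or more; none of these numbers says how accurate the harmonic treatment is.

The gap of this pair moves by 0.2 kcal/mol, which lies within the 0.8 kcal/mol that covers eight cases of ten; the oxazol-2-yl member has the lower barrier in electronic energy and in free energy alike: the order holds.

How often such an estimate holds was counted on some computed cases of the class; for further cases it may hold less often.

The def2-SVP basis is too small for the bonds of oxidised sulfur. B3LYP-D3(BJ)/def2-SVP puts the electronic barriers too low: on the same geometries ωB97M-V/def2-TZVP gives 18.4 kcal/mol for the oxazol-2-yl member and 22.5 kcal/mol for the methyl member.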